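`FC(F)(F)[C:3]([CH:6]=[C:5]=[O:2])=[O:4].C1C[C:8](=[O:10])C1>>FC(F)(F)[C:3]1=[CH:6][C:5](=[O:2])[O:10][C:8]2(CCC2)[O:4]1`

`CCOC(=O)[C:3](=[O:4])[CH:6]=[C:5]=[O:2].C1C[C:8](=[O:10])C1>>CCOC(=O)[C:3]1=[CH:6][C:5](=[O:2])[O:10][C:8]2(CCC2)[O:4]1`

The two reactions shown share their class: either one, taken from left to right as drawn, is a [4+2] cycloaddition of an alpha-oxoketene with a carbonyl compound to a 1,3-dioxin-4-one.

The trifluoromethyl member and the ethoxycarbonyl member differ at one position, the group on C3: the trifluoromethyl member carries a trifluoromethyl group there, the ethoxycarbonyl member an ethoxycarbonyl group. The left-hand side of each reaction holds two molecules. One is the alpha-oxoketene, an open chain in which C3 bears the varied group, is doubly bonded to O4 and singly bonded to C6, while C6 is doubly bonded to C5 and C5 doubly bonded to O2. The other, common to both members, is cyclobutanone, with its carbonyl bond between C8 and O10. The right-hand side of each reaction holds one molecule: a six-membered ring with two ring oxygens, sharing one carbon with a four-membered carbon ring. That six-membered ring runs through C3, C6, C5, O10, C8 and O4, and C8 is the shared carbon.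

The right-hand side has two bonds that the left-hand side lacks: O4-C8 and C5-O10. Every connection of the left-hand side remains, and the changes among them are these: O4-C3 drops to a single bond, C6-C5 drops to a single bond, C8-O10 drops to a single bond, and C3-C6 rises to a double bond.

The varied group is bonded to C3 on both sides. C3 is itself an atom whose bonds change, and it stands next to O4, one end of a new bond. On the right-hand side the group is a substituent on the six-membered ring.

A difference of 1.0 kcal/mol or less is too close to call; above that, the lower reaction energy is the more negative or less positive one; gas phase and electronic energy are common to the four reaction energies; either member's reaction energy is a difference between the separate, relaxed molecules of the two sides: right-hand side less left-hand side; the four numbers rest on the structures optimised at B3LYP-D3(BJ)/def2-SVP.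

At B3LYP-D3(BJ)/def2-SVP the trifluoromethyl member shows a reaction energy of -29.9 kcal/mol, the ethoxycarbonyl member one of -27.1 kcal/mol; the two differ by 2.8 kcal/mol, with the trifluoromethyl member the lower.

The trifluoromethyl member's reaction energy at ωB97M-V/def2-TZVP amounts to -29.1 kcal/mol, the ethoxycarbonyl member's to -26.8 kcal/mol: the trifluoromethyl member is lower in reaction energy by 2.3 kcal/mol.

Subtracting the trifluoromethyl member's reaction energy from the ethoxycarbonyl member's gives the energy of a formal exchange: the ethoxycarbonyl member's reaction forwards, the trifluoromethyl member's backwards.

Between B3LYP-D3(BJ)/def2-SVP and ωB97M-V/def2-TZVP the shifts in reaction energy are +0.8 kcal/mol for the trifluoromethyl member, +0.3 kcal/mol for the ethoxycarbonyl member; the difference reads +2.8 kcal/mol at B3LYP-D3(BJ)/def2-SVP and +2.3 kcal/mol at ωB97M-V/def2-TZVP and so changes by 0.5 kcal/mol.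

In this class, where 824 pairs of 468 reactions are counted, this change of level shifts a reaction energy by 1.3 kcal/mol and the difference within a pair by 0.6 kcal/mol, median sizes; in eight pairs out of ten the difference changes by at most 1.4 kcal/mol; for the 551 pairs that can be ranked at B3LYP-D3(BJ)/def2-SVP, the ranking at ωB97M-V/def2-TZVP is the same in 472, reversed in 1 and too close to call in 78; this pair was itself counted.

Given a further pair from this class, estimate the difference at ωB97M-V/def2-TZVP by the one at B3LYP-D3(BJ)/def2-SVP; eight times out of ten the two lie within 1.4 kcal/mol; the ranking is kept in 472 of 551 ranked pairs; single reaction energies are shifted at least twice as much, 1.3 kcal/mol against 0.6 kcal/mol in the median; whether either level is right in itself, these counts do not say.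

Carried over unchanged, this pair's difference would be off by 0.5 kcal/mol, within the 1.4 kcal/mol allowed; at B3LYP-D3(BJ)/def2-SVP as at ωB97M-V/def2-TZVP, the lower reaction energy belongs to the trifluoromethyl member.

How often such an estimate holds was counted on some computed cases of the class; for further cases it may hold less often.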